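`C[O:9][C:3](C)(C)[CH:2](N)[C:4](=O)O`

Which bonds have to be made and which broken here? C3-C4 and C2-O9 are to be made, C2-C4 and C3-O9 broken, in this reaction: `C[O:9][C:3](C)(C)[CH:2](N)[C:4](=O)O>>C[O:9][CH:2](N)[C:3](C)(C)[C:4](=O)O`. A class here gathers steps in which the same bonds change; in this step a carbon-carbon bond forms, a carbon-oxygen bond forms, a carbon-carbon bond breaks and a carbon-oxygen bond breaks; its fellow members are steps that start from one molecule, from two public data sets, recomputed here. Membership goes by the changing bonds and by which of them share an atom, not by what else the molecule bears; the largest member has 10 non-hydrogen atoms.

Now read the reactant with me. What is it? You have a carboxylic acid on a short carbon chain, and C4 is its acid carbon, bearing a doubly bonded oxygen and a hydroxyl group. C4 is attached to C2. What else does C2 carry? An amino group and one hydrogen, and its remaining bond goes to C3. Now look at C3: it carries two methyl groups and the oxygen O9. O9 bears a methyl group of its own, and you can read it as a methoxy group on C3. The reactant thus has the amino group and the acid group on one carbon, and the methoxy group on the neighbouring carbon.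

Which atoms take part in the change? You need four of them: C2, C3, C4 and O9. What is new in the product? C2 now bears the methoxy oxygen O9 beside its amino group and its hydrogen, and C3 now bears the acid carbon C4 beside its two methyl groups. The acid group and the methoxy group have traded carbons. And at the saddle point? There the reacting atoms form a ring of four atoms.

The geometries come from B3LYP-D3(BJ)/def2-SVP; the barriers, electronic energies in the gas phase, count from the minimum at the reactant end of the path. 93.9 kcal/mol at M06-2X/def2-TZVP, 91.3 kcal/mol at ωB97M-V/def2-TZVP: this step's barrier moves by -2.6 kcal/mol between the two. Eight of ten of the 95 steps of its class computed alike show a move between -2.8 kcal/mol and -0.1 kcal/mol, with a median of -1.0 kcal/mol: this step lies inside that span. The class's median move, -1.0 kcal/mol, is smaller than the allowance, so it is the allowance that counts; the barrier at ωB97M-V/def2-TZVP of a next step computed alike is estimated by its barrier at M06-2X/def2-TZVP with the class's median added, give or take 1.8 kcal/mol: eight of ten or more of the counted steps lay inside. Taken as it is, this step's barrier at M06-2X/def2-TZVP misses the one at ωB97M-V/def2-TZVP by 2.6 kcal/mol; once the median is added the distance is 1.6 kcal/mol (the sum: 92.9 kcal/mol): within the allowance. The 95 steps counted include this step.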